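The bonds to make in `CC[C:8]#[N+:2][CH2-:5].C[N:6]=[CH2:1]>>CC[C:8]1=[N:2][CH2:5][N:6](C)[CH2:1]1` are C8-C1 and C5-N6. C1-N6 drops to a single bond, and C8-N2 drops from a triple to a double bond.

The step drawn here, read from left to right, is a 1,3-dipolar cycloaddition of a nitrile ylide to an imine.

Partner A is `[CH2-:5][N+:2]#[C:8]CC`, which bears N2, C5 and C8, and partner B is `[CH2:1]=[N:6]C`, which bears C1 and N6.

What stands on the reacting atoms? An ethyl group stands on C8, and a methyl group stands on N6. C1 and C5 are methylene ends. In the drawing, N2 carries the formal positive charge and C5 the formal negative one. N2 stands between C8 and C5 in partner A, and C1 and N6 are neighbours in partner B. Each new bond joins an atom of partner A to an atom of partner B: C8 goes to C1, and C5 goes to N6.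

The product `CCC1=NCN(C)C1` holds a five-membered ring. Partner A supplies three of its atoms and partner B two.

Both new bonds close that ring. Does one of them form alone, leaving an intermediate on the way, or does a single passage make both? By bond order is meant the Wiberg bond order in the IAO basis, by charge the IAO charge, at B3LYP-D3(BJ)/def2-SVP. The path runs in one stage, and along the path C8-C1 and C5-N6 change together.

How long are the new bonds at the transition state? The optimised structure has 2.31 Å for C8-C1 and 2.40 Å for C5-N6 at the transition state. The finished ring has a C8-C1 distance of 1.52 Å at the product end of the path and a C5-N6 distance of 1.46 Å.

How far has the bonding changed at that point? On average the two forming bonds stand at 26% of their change in bond order at the transition state, with a synchronicity of 0.86 at the transition state. The two neighbouring bonds show a bond order of 1.69 for C1-N6 at the transition state and a bond order of 1.50 for C5-N2. Where between reactant and product does this point lie? The transition state is early.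

The two partners are now in contact, and electrons can pass between them. Which partner gives, and which receives? Partner A has given up 0.15 e of charge at the transition state, and partner B has taken up 0.15 e of charge at the transition state.

With the geometry settled, the energy comes next. How high is the climb from the complex to the transition state? What follows is electronic energy at ωB97M-V/def2-TZVP on geometries from B3LYP-D3(BJ)/def2-SVP in the gas phase wherever nothing else is named, with each barrier counted from the complex of the two partners. The calculation gives a 9.2 kcal/mol barrier in electronic energy above the complex of the two partners at ωB97M-V/def2-TZVP//B3LYP-D3(BJ)/def2-SVP in the gas phase.

Each partner has to bend into its shape at the transition state. What does that cost? The electronic distortion energy of partner A at B3LYP-D3(BJ)/def2-SVP in the gas phase, 11.0 kcal/mol, is larger than that of partner B, 4.8 kcal/mol. The other side of the account is the contact between the two bent partners. The 11.0 kcal/mol of electronic energy to distort partner A, the 4.8 kcal/mol of electronic energy to distort partner B and the electronic interaction energy of -13.2 kcal/mol between them add up to the barrier of 2.6 kcal/mol in electronic energy above the separated molecules at B3LYP-D3(BJ)/def2-SVP in the gas phase.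

One question stays open: where does the step end, once the ring has closed? The closed ring comes with a reaction energy of -65.9 kcal/mol in electronic energy between the minima at the two ends of the path at ωB97M-V/def2-TZVP//B3LYP-D3(BJ)/def2-SVP in the gas phase.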